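A: Take `C[C@H]1[CH2:7][C@H:3]1[CH2:9][C:2]#[CH:8]`. A cyclopropane ring carries a methyl group on one carbon and a propargyl chain on C3. C7 is the unsubstituted ring methylene and holds H7. The chain runs from C3 through the methylene C9 to C2, and C2 is triply bonded to the terminal carbon C8.

B: And the products?

A: `CC1C=C1` and `C=C=C`. The whole change is `C[C@H]1[CH2:7][C@H:3]1[CH2:9][C:2]#[CH:8]>>CC1[CH:7]=[CH:3]1.[CH2:8]=[C:2]=[CH2:9]`.

B: Then which bonds must go?

A: C7-H7 breaks and C3-C9 breaks. The new bond C8-H7 forms. Inside the ring C7-C3 rises to a double bond. In the chain C9-C2 rises to a double bond, while the triple bond C2-C8 drops to a double bond.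

B: Count the atoms for me.

A: H7, C7, C3, C9, C2 and C8. At the saddle point the reacting atoms form a ring of six atoms.

B: One molecule goes in, two come out, and one of them is a cyclopropene bearing a methyl group. How high is the climb, and how much does the number move from one functional to another?

A: The convention comes before any value: energies are given in electronic energy at B3LYP-D3(BJ)/def2-SVP in the gas phase, unless something else is named, and a barrier is counted from the minimum at the reactant end of the path.

B: Go on with the barriers.

A: The stationary points were optimised once only, and with the saddle point and the minima on both sides kept as optimised at B3LYP-D3(BJ)/def2-SVP, the barrier in electronic energy above the minimum at the reactant end of the path in the gas phase comes to 73.1 kcal/mol at M06-2X/def2-TZVP, 74.2 kcal/mol at ωB97M-V/def2-TZVP and 67.0 kcal/mol at B3LYP-D3(BJ)/def2-SVP.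

B: And the energy of the products against the reactant?

A: On the geometry's own footing the calculation gives a reaction energy of 44.2 kcal/mol in electronic energy between the minima at the two ends of the path at B3LYP-D3(BJ)/def2-SVP in the gas phase. The next single points give a reaction energy of 45.7 kcal/mol in electronic energy between the minima at the two ends of the path at M06-2X/def2-TZVP//B3LYP-D3(BJ)/def2-SVP in the gas phase. The remaining ones give a reaction energy of 45.7 kcal/mol in electronic energy between the minima at the two ends of the path at ωB97M-V/def2-TZVP//B3LYP-D3(BJ)/def2-SVP in the gas phase.

B: Now the shifts of the barrier, in the same order of levels.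

A: According to the calculation, going from B3LYP-D3(BJ)/def2-SVP to M06-2X/def2-TZVP//B3LYP-D3(BJ)/def2-SVP, in electronic energy in the gas phase, raises the barrier, counted from the minimum at the reactant end of the path, by 6.2 kcal/mol.

B: And the other functional?

A: There, going from B3LYP-D3(BJ)/def2-SVP to ωB97M-V/def2-TZVP//B3LYP-D3(BJ)/def2-SVP, in electronic energy in the gas phase, raises the barrier, counted from the minimum at the reactant end of the path, by 7.2 kcal/mol.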